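In `C[C@]1(C2CC2)C[C@@H:8]2[N:9]=[N:1][C@H:4]1[CH:3]=[N:5]2>>C[C@]1(C2CC2)C[CH:8]=[N:5][CH:3]=[CH:4]1.[N:1]#[N:9]`, C4 and C8 are the two bridgehead carbons, and each bears one hydrogen. Next to C4 stands a quaternary carbon carrying a methyl group and a cyclopropyl group; next to C8 stands a methylene group, which links that quaternary carbon to C8. The step drawn here, read from left to right, is a retro-Diels-Alder loss of dinitrogen from the bicyclic adduct of an azine and an alkene. Three bridges of two atoms each join C4 and C8 in the reactant: N1 and N9, joined by a double bond; C3 and N5, also joined by a double bond, with C3 bearing one hydrogen; and the pair of the quaternary carbon and the methylene group. Two bonds break, C4-N1 and N9-C8, and N1 and N9 leave as dinitrogen, in which N1-N9 rises to a triple bond. The other product is a monocyclic six-membered ring. In it, C4-C3 rises to a double bond, C8-N5 rises to a double bond, and N5-C3 drops to a single bond. On geometries from B3LYP-D3(BJ)/def2-SVP throughout: electronic energies in the gas phase, with barriers from the reactant at its lowest located minimum. The barrier of this step: 11.9 kcal/mol at M06-2X/def2-TZVP; 13.1 kcal/mol at ωB97M-V/def2-TZVP; the move, +1.2 kcal/mol. That move has a median of +1.3 kcal/mol in its class (376 steps computed alike) and runs from +1.2 kcal/mol to +1.5 kcal/mol in eight of ten: this step lies at the lower edge of that span. What carries over to a next step computed alike is the barrier at M06-2X/def2-TZVP plus the class's median, with an allowance of 0.2 kcal/mol, as an estimate of the barrier at ωB97M-V/def2-TZVP: it held in eight of ten or more of these steps. Taken as it is, this step's barrier at M06-2X/def2-TZVP misses the one at ωB97M-V/def2-TZVP by 1.2 kcal/mol; with the median added the sum reads 13.2 kcal/mol and misses by 0.1 kcal/mol: within the allowance. This step is one of the 376 steps counted.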